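`CC[CH2:2][C:9](C)(C)[N+:4](=[O:7])[O-:8]`

The nitro group sits on C9, which also carries two methyl groups, and the neighbouring C2 is a methylene carbon with an ethyl group on it: `CC[CH2:2][C:9](C)(C)[N+:4](=[O:7])[O-:8]>>CC[CH:2]=[C:9](C)C.[N:4](=[O:7])[OH:8]`. As drawn, from left to right, this step is a five-centre loss of nitrous acid from a nitroalkane. On the left stands one molecule, the nitroalkane `CC[CH2:2][C:9](C)(C)[N+:4](=[O:7])[O-:8]`, with a positive formal charge on N4 and a negative one on O8. On the right stand two molecules, the alkene `CC[CH:2]=[C:9](C)C` and nitrous acid `[O:7]=[N:4][OH:8]`, both uncharged as drawn. H2 passes from C2 to O8: the H2-C2 bond breaks and the H2-O8 bond forms. The C9-N4 bond breaks, which takes the nitro group off the carbon chain. C2-C9 rises to a double bond. That double bond carries three carbon groups and one hydrogen. In nitrous acid, O8 is the hydroxyl oxygen on N4, and O7 is the doubly bonded oxygen. By reaction energy is meant the difference between the separate, relaxed molecules of the two sides; both levels are run on one set of geometries, from B3LYP-D3(BJ)/def2-SVP; all energies are electronic energies in the gas phase. The reaction energy of this step is 27.1 kcal/mol at B3LYP-D3(BJ)/def2-SVP, 22.7 kcal/mol at ωB97M-V/def2-TZVP: a shift of -4.4 kcal/mol. In this class, with 66 steps counted, the median shift is -5.2 kcal/mol, with eight of ten between -6.1 kcal/mol and -4.2 kcal/mol; this step is among those counted and lies inside that span. For a further step in this class, take 5.2 kcal/mol off its reaction energy at B3LYP-D3(BJ)/def2-SVP to estimate the one at ωB97M-V/def2-TZVP, with a margin of 1.0 kcal/mol (how far the span above reaches from its median); that margin is on the change of level alone. For this step the rule yields 27.1 kcal/mol less 5.2 kcal/mol, that is 21.9 kcal/mol; at ωB97M-V/def2-TZVP the calculation gives 22.7 kcal/mol; the difference, 0.8 kcal/mol, is inside the margin.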